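`CC[N+:5](=[CH2:2])[O-:3].FC(F)(F)OC[C:7]#[CH:4]`

What does exchanging the ethyl group on N5 for a cyclopropyl group do to the barrier of the cycloaddition `CC[N+:5](=[CH2:2])[O-:3].FC(F)(F)OC[C:7]#[CH:4]>>CC[N:5]1[CH2:2][C:7](COC(F)(F)F)=[CH:4][O:3]1`, whose cyclopropyl counterpart starts from `C=[N+]([O-])C1CC1`?

In the drawn nitrone `CC[N+:5](=[CH2:2])[O-:3]`, N5 carries a formal positive charge, O3 carries a formal negative one, and C2 is a bare methylene end doubly bonded to N5. In the alkyne `FC(F)(F)OC[C:7]#[CH:4]`, C4 is the terminal carbon and C7 carries the methylene that leads to the trifluoromethyl ether. Two bonds form, C2-C7 and O3-C4, and a ring of five atoms closes; C2-N5 drops to a single bond, and C7-C4 ends as the ring's double bond. The ethyl or cyclopropyl group stands on N5, an atom that forms no new bond but is joined to both C2 and O3. The change therefore sits right next to the reacting atoms.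

The forecaster reasoned that the bent bonds of a cyclopropyl ring would overlap with the neighbouring pi system and stabilise the nitrone a little. It reasoned that this stabilisation would be partly forfeited in the transition state as the ring closes. The forecaster judged that the two groups should make a negligible difference in contact with the alkyne. The forecaster concluded that the two barriers would be the same, and that the ethyl member would lie marginally below the cyclopropyl member.

What follows is electronic energy at ωB97M-V/def2-TZVP on geometries from B3LYP-D3(BJ)/def2-SVP in the gas phase, with each barrier counted from the separated molecules, wherever nothing else is named. Concerning the order of the barriers, the blind forecast that the two barriers would come out about the same does not hold: the barrier in electronic energy above the separated molecules at ωB97M-V/def2-TZVP//B3LYP-D3(BJ)/def2-SVP in the gas phase for the cyclopropyl member, 12.3 kcal/mol, is higher than that for the ethyl member, 9.0 kcal/mol. As to the size of the difference, the blind forecast of 0.4 kcal/mol for the gap between the two barriers in electronic energy above the separated molecules at ωB97M-V/def2-TZVP//B3LYP-D3(BJ)/def2-SVP in the gas phase came out 2.9 kcal/mol too small. From one member to the other, the barrier in electronic energy above the separated molecules at ωB97M-V/def2-TZVP//B3LYP-D3(BJ)/def2-SVP in the gas phase of the cyclopropyl member lies 3.3 kcal/mol above that of the ethyl member.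

Now the two transition states. The bond orders are of Wiberg's kind, in the IAO basis and the charges are IAO charges, at B3LYP-D3(BJ)/def2-SVP. C2 and O3 are both joined to N5, and the two forming bonds are the place to look. C2-C7 and O3-C4 are about equally far along at the transition state of the ethyl member, and at the transition state of the cyclopropyl member, C2-C7 and O3-C4 are about equally far along. The transition state is early in both members. Set side by side at that point, the two members are about the same in the share of its change in bond order that C2-C7 has made, the share of its change in bond order that O3-C4 has made, the charge on C2, the charge on O3, the charge on C7 and the charge on C4, all at the transition state.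

The step ends in `CCN1CC(COC(F)(F)F)=CO1` and `FC(F)(F)OCC1=CON(C2CC2)C1`, where the reaction energy in electronic energy between the separate, relaxed molecules of the two sides at ωB97M-V/def2-TZVP//B3LYP-D3(BJ)/def2-SVP in the gas phase for the ethyl member, -54.1 kcal/mol, and that for the cyclopropyl member, -53.9 kcal/mol, are about the same. Last comes the method of the geometries, where the barrier in electronic energy above the separated molecules at B3LYP-D3(BJ)/def2-SVP in the gas phase for the ethyl member, 3.6 kcal/mol, is lower than that for the cyclopropyl member, 7.5 kcal/mol.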